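How far along its path does the saddle point of this ring closure lie, and does it go with the other steps of its class?

Begin with the groups on the reacting atoms, as drawn: `N#C/[C:8](=[CH:9]/[CH:5]=[CH2:2])[CH:7]=[CH2:3]>>N#C[C:8]1=[CH:7][CH2:3][CH2:2][CH:5]=[CH:9]1`. The molecule carries a single substituent, the cyano group, and it stands on C8. The step drawn here, read from left to right, is a 6 pi electrocyclic ring closure.

The reactant `[CH2:2]=[CH:5]/[CH:9]=[C:8](/C#N)[CH:7]=[CH2:3]` is an open chain of six carbons with three double bonds, and it pays to walk along it label by label. C2 is a methylene end, joined by a double bond to C5. C5 is joined by a single bond to C9, C9 by a double bond to C8, C8 by a single bond to C7, and C7 by a double bond to C3, the other methylene end. C5, C9 and C7 each bear one hydrogen. C2 and C3 each bear two. C8 bears no hydrogen, and its remaining bond goes to the carbon of the cyano group.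

So the two atoms that will meet, C2 and C3, carry hydrogens alone. The cyano group stands next to C7, which is the neighbour of C3. On the other side of the chain, C5 and C9 lie between C2 and C8.

The product `N#C[C:8]1=[CH:7][CH2:3][CH2:2][CH:5]=[CH:9]1` is a cyclohexadiene, a six-membered ring of carbons with the cyano group in its old place. Going round the ring, the labels read C2, C3, C7, C8, C9, C5, and back to C2.

Now the bonds. C2-C3 forms, and this new bond joins the two methylene ends. No bond breaks. Each of the five bonds of the old chain changes its order instead. C2-C5 drops to a single bond, C9-C8 drops to a single bond, and C7-C3 drops to a single bond. C5-C9 rises to a double bond, and C8-C7 rises to a double bond. The ring of the product therefore holds two double bonds, linked through C9-C8, and C8 keeps its cyano group on one of them. The carbon-nitrogen triple bond stands as drawn on both sides.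

Energies are electronic, at B3LYP-D3(BJ)/def2-SVP in the gas phase, counted from the minimum at the reactant end of the path; how far a bond has come means the share made of its change in Wiberg bond order between the path's two ends. The barrier comes to 18.4 kcal/mol, the reaction energy to -27.0 kcal/mol. At the saddle point C2-C3 measures 2.28 Å (bond order 0.41). There the forming bond has come 40% of its way; in its class, 174 steps computed alike, the median is 40% and eight of ten lie between 37% and 41%: this step lies at that median. Cut in two at their median reaction energy, -22.7 kcal/mol, these steps part so: the more downhill half has its saddle points at a median of 41%, the other half at 39%: 2 points apart, the more downhill half the further along, but step by step the tie is weak (a correlation of -0.45 between reaction energy and progress; short of -0.50): in this class the two halves do not part clearly; this step is of the more downhill half. Taken class by class, 87 classes computed alike: the classes' saddle points lie at a median of 27% in the third with the most downhill median reaction energies (-107.9 kcal/mol to -31.5 kcal/mol), 39% in the middle third, 51% in the third at the uphill end (-9.5 kcal/mol to +39.7 kcal/mol); this step's class, at -22.7 kcal/mol, belongs to the middle third; for related steps textbooks know this direction, the more downhill the earlier the saddle point, as the Hammond postulate; inside this step's own class, as said, the halves do not show it. On a next step of this step's class allow for 3 points to either side of the class's median: eight of ten or more of its steps lie within that.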